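`[H]/[N:7]=[CH:4]/[C:6]1(O)C(=C)[C:9]1(C)[OH:1]`

Two bonds have to break and one has to be made. O1-H1 breaks, C6-C9 breaks, and N7-H1 forms. In the starting material `[H]/[N:7]=[CH:4]/[C:6]1(O)C(=C)[C:9]1(C)[OH:1]` the carbons C6 and C9 are neighbours in a three-membered ring that also carries a methylene group outside the ring. C9 holds a methyl group and the hydroxyl oxygen O1. C6 holds a second hydroxyl group and the imine carbon C4, which is doubly bonded to N7. In the product `C=C(/[C:6](O)=[CH:4]\[NH2:7])[C:9](C)=[O:1]` the small ring is open. C9-O1 rises to a double bond, giving a ketone. C6-C4 rises to a double bond, and N7-C4 drops to a single bond, leaving an amino group on an open chain. H1 has gone from oxygen to nitrogen. At the saddle point the reacting atoms H1, O1, C9, C6, C4 and N7 form a ring of six atoms.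

Everything happens in the one step, and for a chemist planning around this compound the question is how high the hill is. A second question comes with it: how much does that height move when the same structures are judged by another level of theory? For the conventions, the level is B3LYP-D3(BJ)/def2-SVP in the gas phase and the energies are given in electronic energy, unless something else is named; a barrier is counted from the minimum at the reactant end of the path.

The shifts come ahead of the heights. As for the dispersion term, at B3LYP-D3(BJ)/def2-SVP, in electronic energy, the D3(BJ) dispersion term moves the barrier, counted from the minimum at the reactant end of the path, by 0.1 kcal/mol, which counts as about the same. Next in line, going from B3LYP-D3(BJ)/def2-SVP to M06-2X/def2-TZVP//B3LYP-D3(BJ)/def2-SVP, in electronic energy in the gas phase, raises the barrier, counted from the minimum at the reactant end of the path, by 4.2 kcal/mol. For the remaining level, going from B3LYP-D3(BJ)/def2-SVP to ωB97M-V/def2-TZVP//B3LYP-D3(BJ)/def2-SVP, in electronic energy in the gas phase, raises the barrier, counted from the minimum at the reactant end of the path, by 4.3 kcal/mol.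

What are the heights themselves? The calculation gives the full set: with the saddle point and the minima on both sides kept as optimised at B3LYP-D3(BJ)/def2-SVP, the barrier in electronic energy above the minimum at the reactant end of the path in the gas phase comes to 3.4 kcal/mol at B3LYP-D3(BJ)/def2-SVP, 3.4 kcal/mol at B3LYP/def2-SVP, 7.6 kcal/mol at M06-2X/def2-TZVP and 7.6 kcal/mol at ωB97M-V/def2-TZVP.

What does opening the ring give back in energy? At the geometry's own level the calculation gives a -33.2 kcal/mol reaction energy in electronic energy between the minima at the two ends of the path at B3LYP-D3(BJ)/def2-SVP in the gas phase. Leaving out the dispersion term, it gives a -33.2 kcal/mol reaction energy in electronic energy between the minima at the two ends of the path at B3LYP/def2-SVP//B3LYP-D3(BJ)/def2-SVP in the gas phase. The next single points give a -27.8 kcal/mol reaction energy in electronic energy between the minima at the two ends of the path at M06-2X/def2-TZVP//B3LYP-D3(BJ)/def2-SVP in the gas phase. The remaining ones give a -27.9 kcal/mol reaction energy in electronic energy between the minima at the two ends of the path at ωB97M-V/def2-TZVP//B3LYP-D3(BJ)/def2-SVP in the gas phase.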